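`C/[C:3](C1OCCO1)=[S+:2]\[O-:7].C[C:4]#[C:1]Br`

C3-C1 and O7-C4 are the two bonds to be made in `C/[C:3](C1OCCO1)=[S+:2]\[O-:7].C[C:4]#[C:1]Br>>C[C@:3]1(C2OCCO2)[S:2][O:7][C:4](C)=[C:1]1Br`. The step drawn here, read from left to right, is a 1,3-dipolar cycloaddition of a sulfine (a thiocarbonyl oxide) to an alkyne.

Which molecule brings C3, S2 and O7? It is `C/[C:3](=[S+:2]\[O-:7])C1OCCO1`, overall neutral and drawn with two formal charges. C3 is doubly bonded to S2, S2 carries the formal positive charge, and O7, bonded to S2, carries the formal negative charge. Beyond S2, C3 bears a methyl group and a dioxolane ring, joined through the ring carbon that stands between the two oxygens. That ring has five atoms, two oxygens and three carbons, and it is drawn unchanged on both sides of the arrow.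

Which molecule brings C1 and C4? It is `C[C:4]#[C:1]Br`, an alkyne with C1 triple-bonded to C4. C1 bears the bromine, and C4 bears a methyl group.

Which atom meets which? C3 bonds to the bromine-bearing C1, and O7 bonds to the methyl-bearing C4. At the saddle point the reacting atoms C3, S2, O7, C4 and C1 form a ring of five atoms.

What becomes of the bonds already there? C3-S2 drops to a single bond, and C1-C4 drops to a double bond. S2-O7 is drawn as a single bond on both sides of the arrow. None of the three is drawn as broken.

What is new in the product? In `C[C:4]1=[C:1](Br)[C@@:3](C)(C2OCCO2)[S:2][O:7]1`, C3-C1 and O7-C4 close a ring of five atoms, and S2 and O7 carry no formal charge. C1 bears its bromine and C3, and C4 bears its methyl group and O7. C3 bears its methyl group, its dioxolane ring, S2 and C1, and it is drawn as a stereocentre.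

Gas phase, electronic energies, barriers from the separated molecules; the geometries come from B3LYP-D3(BJ)/def2-SVP. This step's barrier is 24.7 kcal/mol at M06-2X/def2-TZVP and 23.1 kcal/mol at ωB97M-V/def2-TZVP: it moves by -1.6 kcal/mol. That move has a median of -0.5 kcal/mol in its class (511 steps computed alike) and runs from -1.1 kcal/mol to +0.2 kcal/mol in eight of ten: this step lies under the lower end of that span. Between M06-2X/def2-TZVP and ωB97M-V/def2-TZVP the class's median move is small, -0.5 kcal/mol: on a next step of this class computed alike it is the allowance that counts: 0.7 kcal/mol around the barrier at M06-2X/def2-TZVP with the median added, as in eight of ten or more of these steps. Tried on this step: 24.2 kcal/mol expected, 23.1 kcal/mol found at ωB97M-V/def2-TZVP: off by 1.1 kcal/mol, outside the allowance.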